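Do the two new bonds of this ring close as a pair, or does one of them get there on its own? I start from the drawing: `C[C:9]#[N+:5][CH2-:2].C/[CH:1]=[N:7]/C>>C[C:9]1=[N:5][CH2:2][N:7](C)[C@H:1]1C`. The step drawn here, read from left to right, is a 1,3-dipolar cycloaddition of a nitrile ylide to an imine. Here partner A is `[CH2-:2][N+:5]#[C:9]C`, which bears C2, N5 and C9, and partner B is `C/[CH:1]=[N:7]/C`, which bears C1 and N7.

Partner A has a carbon at each end, C2 and C9, with N5 between them. Partner B brings C1 and N7, joined by a double bond. So C9 must find C1, and C2 must find N7. Two bonds form: C9-C1 and C2-N7. C1-N7 drops to a single bond, and N5-C9 drops from a triple to a double bond. No bond breaks as drawn. The product ring holds five atoms, three from partner A and two from partner B. What sits on the reacting atoms? C9 bears a methyl group, C1 bears another, and N7 bears a third. C2 is a bare methylene end with the formal negative charge, and N5 beside it has the formal positive charge.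

I go to the saddle point now. The optimised structure has lengths of 2.32 Å for C9-C1 and 2.34 Å for C2-N7 at the transition state. For scale, the path ends with C9-C1 measuring 1.52 Å at the product end of the path and C2-N7 measuring 1.46 Å.

How far has each bond come in electronic terms? Charges are IAO charges and bond orders are Wiberg bond orders in the IAO basis, at B3LYP-D3(BJ)/def2-SVP. The bond order of C9-C1 at the transition state, 0.28, and that of C2-N7, 0.24, are about the same. The two forming bonds have made 26% of their change in bond order on average at the transition state, and along the path C9-C1 and C2-N7 change together. That settles my opening question. The path runs in one stage, and this is an early transition state.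

What of the bonds already in place? The computed structure has a C1-N7 bond order of 1.65 at the transition state and a C2-N5 bond order of 1.50.

Which partner gives electrons? I look at the frontier orbitals. The gap from the HOMO of partner A to the LUMO of partner B at B3LYP-D3(BJ)/def2-SVP, 5.4 eV, is smaller than the gap from the HOMO of partner B to the LUMO of partner A at B3LYP-D3(BJ)/def2-SVP, 6.6 eV. Then I follow the charge itself: partner A has given up 0.13 e of charge at the transition state, and partner B has taken up 0.13 e of charge at the transition state. I check the methylene end of partner A. I set C2 with a charge of -0.29 e at the reactant end of the path beside C2 with a charge of -0.17 e at the transition state.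

Now the energy. Energies are given in electronic energy at ωB97X-D/def2-SVP//B3LYP-D3(BJ)/def2-SVP in the gas phase, unless something else is named, and a barrier is counted from the complex of the two partners. How high is the climb? The calculation gives a barrier of 12.2 kcal/mol in electronic energy above the complex of the two partners at ωB97X-D/def2-SVP//B3LYP-D3(BJ)/def2-SVP in the gas phase.

What does it cost to bend each partner into shape? The electronic distortion energy of partner A at B3LYP-D3(BJ)/def2-SVP in the gas phase, 12.6 kcal/mol, is larger than that of partner B, 6.3 kcal/mol. What comes back once the bent partners meet? Here I find an electronic interaction energy of -14.2 kcal/mol between the two distorted partners at the transition state at B3LYP-D3(BJ)/def2-SVP in the gas phase.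

One question remains: where does the step end? In the calculation it ends with a -65.6 kcal/mol reaction energy in electronic energy between the minima at the two ends of the path at ωB97X-D/def2-SVP//B3LYP-D3(BJ)/def2-SVP in the gas phase.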